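`N[c:2]1[cH:6][n:5][nH][c:4]1N`

Start with what is drawn around the reacting atoms: C4 carries an amino group, its neighbour C2 carries another, and N5 bears no hydrogen, while the ring nitrogen between N5 and C4 bears one: `N[c:2]1[cH:6][n:5][nH][c:4]1N>>N[C:2]1=[CH:6][N:5]2N[C:4]21N`. The class of this step gathers steps that start from one molecule, drawn from two public data sets and recomputed at one level, in each of which, as here, a carbon-nitrogen bond forms, an aromatic carbon-carbon bond becomes a double bond, an aromatic carbon-carbon bond becomes a single bond, two aromatic carbon-nitrogen bonds become single bonds and an aromatic nitrogen-nitrogen bond becomes a single bond. In the steps of one class the same bonds change and the same ones share an atom; the members have at most 10 non-hydrogen atoms.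

What is the molecule on the left? It is a pyrazole, a five-membered aromatic ring of three carbons and two nitrogens, and you will find C6, the one ring carbon with a hydrogen, linking C2 to N5. Which two ring atoms become bonded? C4 and N5: until now they are connected only through the hydrogen-bearing nitrogen on one side and through C2 and C6 on the other. So C4-N5 forms across the ring. What happens to the bonds of the carbon path between them? C4-C2 drops to a single bond, C6-N5 drops to a single bond, and C2-C6 rises to a double bond.

What is new on the right? You now have a three-membered ring of C4, N5 and the hydrogen-bearing nitrogen, fused along C4-N5 to a four-membered ring of C4, C2, C6 and N5. C4 now bears four single bonds, its amino group among them, and N5 bears three. The double bond has the amino group at its C2 end and the hydrogen at its C6 end.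

One level throughout, B3LYP-D3(BJ)/def2-SVP, geometries and harmonic frequencies included; 298.15 K, an ideal gas at 1 atm; in this class one molecule passes through the saddle point; each barrier is taken from the minimum at the reactant end of the path. Three terms lead from the electronic barrier to the free energy of activation: zero-point energy, thermal enthalpy, and minus the temperature times the entropy, each as a change. This step has an electronic barrier of 94.6 kcal/mol; in free energy it stands at 91.8 kcal/mol: a correction of -2.8 kcal/mol. The class is counted over 54 steps: their median correction is -2.9 kcal/mol, and four in five of them fall between -3.5 kcal/mol and -1.8 kcal/mol; the step told here lies inside that range. Taking 2.9 kcal/mol off the electronic barrier of each of these steps gave the one in free energy to within 1.1 kcal/mol in at least four cases in five: the margin to keep. Here: 94.6 kcal/mol less 2.9 kcal/mol leaves 91.7 kcal/mol, against 91.8 kcal/mol computed: 0.1 kcal/mol apart, inside the margin.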